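Groups first, straight off the drawing: `CC(=O)c1ccc([C:7]2=[C:6](C#N)[C@@H:3]3O[C@H:2]2[CH:4]=[CH:9]3)cc1>>CC(=O)c1ccc(-[c:7]2[c:6](C#N)[cH:3]o[cH:2]2)cc1.[CH:9]#[CH:4]`. C7 carries a para-acetylphenyl group, and C6, its double-bond partner, carries a cyano group. C2 is bonded to C7 and C3 to C6; each of these two bridgehead carbons bears one hydrogen and the ring oxygen. C4 and C9, joined by a double bond, bear one hydrogen each, with C4 on C2 and C9 on C3.

The step drawn here, read from left to right, is a retro-Diels-Alder loss of an alkyne from a 7-oxanorbornadiene to a furan.

The reactant is a bicycle of seven ring atoms, six carbons and one oxygen, with the oxygen as its one-atom bridge. One product, `CC(=O)c1ccc(-[c:7]2[cH:2]o[cH:3][c:6]2C#N)cc1`, is a furan, a five-membered ring with one oxygen. Beside that oxygen, its ring atoms are C2, C3, C6 and C7. The other product, `[CH:9]#[CH:4]`, is acetylene, made of C4 and C9 with their hydrogens. Two single bonds are gone on the product side: C3-C9 breaks and C2-C4 breaks. Neither product holds a bond between two atoms that were unbonded in the reactant; what is new there is a matter of bond order. C3-C6 rises to a double bond, C7-C2 rises to a double bond, and C6-C7 drops to a single bond. C4-C9 rises to a triple bond.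

The comparison is of electronic energies in the gas phase; one set of geometries, optimised at B3LYP-D3(BJ)/def2-SVP, serves both levels; each reaction energy is taken between the separate, relaxed molecules of the two sides. This step's reaction energy is 19.4 kcal/mol at B3LYP-D3(BJ)/def2-SVP and 15.1 kcal/mol at B3LYP-D3(BJ)/def2-TZVP: the reaction energy shifts by -4.3 kcal/mol. For this class (242 counted steps), shifts run from -6.1 kcal/mol to -3.8 kcal/mol in eight cases of ten, with a median of -4.5 kcal/mol; this step is among those counted and lies inside that span. Given a further step of the class, its reaction energy at B3LYP-D3(BJ)/def2-SVP less 4.5 kcal/mol stands for the one at B3LYP-D3(BJ)/def2-TZVP; the margin is 1.6 kcal/mol, as far as that span reaches from the median; the margin is on the shift between the two levels alone, not on how accurate either level is. For this step the rule yields 19.4 kcal/mol less 4.5 kcal/mol, that is 14.9 kcal/mol; the calculation at B3LYP-D3(BJ)/def2-TZVP has 15.1 kcal/mol; 0.2 kcal/mol apart, inside the margin.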